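Notes to self, one step, several levels.

In `COC(=O)[C:4]1=[C:1](c2ncco2)[C@H:7]2[CH:9]=[CH:8][C@@H:10]1[CH2:11][CH2:5]2`, C1 carries the oxazole ring, attached through the ring carbon between nitrogen and oxygen, and C4 carries the methyl ester group. C1 and C4 are joined by a double bond. Next to them stand the two bridgeheads, each with one hydrogen: C7 is bonded to C1 and C10 to C4. Three two-carbon bridges link C7 and C10. One is C1-C4 with its two substituents. One is the unsubstituted alkene bridge, with C9 on C7 and C8 on C10. The third is the saturated bridge, with C5 on C7 and C11 on C10.

The whole step as drawn: `COC(=O)[C:4]1=[C:1](c2ncco2)[C@H:7]2[CH:9]=[CH:8][C@@H:10]1[CH2:11][CH2:5]2>>COC(=O)[c:4]1[c:1](-c2ncco2)[cH:7][cH:9][cH:8][cH:10]1.[CH2:11]=[CH2:5]`.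

Two bonds break, C7-C5 and C10-C11, and the saturated bridge leaves as ethene, so C11-C5 rises to a double bond. The six-membered ring C1, C4, C10, C8, C9, C7 stays behind and is drawn as a benzene ring, with the ester group and the oxazole ring on neighbouring carbons. No hydrogen changes its carbon.

As drawn, from left to right, this step is a retro-Diels-Alder loss of an alkene from a bicyclooctadiene to an arene.

The saddle point and the minima on both sides were optimised at B3LYP-D3(BJ)/def2-SVP in the gas phase. Every other level here is a single point on those geometries. How high is the saddle point above the reactant? How far does that number differ from level to level? And how do the two sides compare in energy?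

What follows is electronic energy at B3LYP-D3(BJ)/def2-SVP in the gas phase wherever nothing else is named, with each barrier counted from the reactant at its lowest located minimum. For the optimised saddle point, the calculation gives a 29.8 kcal/mol barrier in electronic energy above the reactant at its lowest located minimum at B3LYP-D3(BJ)/def2-SVP in the gas phase. One single point on those geometries yields a 31.2 kcal/mol barrier in electronic energy above the reactant at its lowest located minimum at B3LYP/6-31G(d)//B3LYP-D3(BJ)/def2-SVP in the gas phase. Keeping the basis set of the geometry's own level, the next single point yields a 36.1 kcal/mol barrier in electronic energy above the reactant at its lowest located minimum at PBE0-D3(BJ)/def2-SVP//B3LYP-D3(BJ)/def2-SVP in the gas phase. Another basis set comes in with a 32.6 kcal/mol barrier in electronic energy above the reactant at its lowest located minimum at M06-2X/def2-TZVP//B3LYP-D3(BJ)/def2-SVP in the gas phase. The set closes with a 36.5 kcal/mol barrier in electronic energy above the reactant at its lowest located minimum at ωB97X-D/6-311+G(d,p)//B3LYP-D3(BJ)/def2-SVP in the gas phase.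

Now the two sides of the step, with the arene and ethene as separate molecules, taken in the same order of levels. The geometry's own level has a reaction energy of 2.3 kcal/mol in electronic energy between the separate, relaxed molecules of the two sides at B3LYP-D3(BJ)/def2-SVP in the gas phase. Next comes a reaction energy of -4.7 kcal/mol in electronic energy between the separate, relaxed molecules of the two sides at B3LYP/6-31G(d)//B3LYP-D3(BJ)/def2-SVP in the gas phase. Then there is a reaction energy of 12.5 kcal/mol in electronic energy between the separate, relaxed molecules of the two sides at PBE0-D3(BJ)/def2-SVP//B3LYP-D3(BJ)/def2-SVP in the gas phase. The remaining two are a reaction energy of 1.8 kcal/mol in electronic energy between the separate, relaxed molecules of the two sides at M06-2X/def2-TZVP//B3LYP-D3(BJ)/def2-SVP in the gas phase and a reaction energy of 4.9 kcal/mol in electronic energy between the separate, relaxed molecules of the two sides at ωB97X-D/6-311+G(d,p)//B3LYP-D3(BJ)/def2-SVP in the gas phase.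

Back to the barrier, each level now set against the geometry's own, in that order again. In electronic energy in the gas phase, the change from B3LYP-D3(BJ)/def2-SVP to B3LYP/6-31G(d)//B3LYP-D3(BJ)/def2-SVP raises the barrier, counted from the reactant at its lowest located minimum, by 1.3 kcal/mol. For the level that keeps the basis set, in electronic energy in the gas phase, the change from B3LYP-D3(BJ)/def2-SVP to PBE0-D3(BJ)/def2-SVP//B3LYP-D3(BJ)/def2-SVP raises the barrier, counted from the reactant at its lowest located minimum, by 6.3 kcal/mol. With the next basis set, in electronic energy in the gas phase, the change from B3LYP-D3(BJ)/def2-SVP to M06-2X/def2-TZVP//B3LYP-D3(BJ)/def2-SVP raises the barrier, counted from the reactant at its lowest located minimum, by 2.8 kcal/mol. And for the final level of the set, in electronic energy in the gas phase, the change from B3LYP-D3(BJ)/def2-SVP to ωB97X-D/6-311+G(d,p)//B3LYP-D3(BJ)/def2-SVP raises the barrier, counted from the reactant at its lowest located minimum, by 6.6 kcal/mol.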